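What bonds change in the step `COc1cccc([C:1](=[O:5])[SiH3:4])c1>>COc1cccc([C:1][O:5][SiH3:4])c1`, and what barrier does the calculation give for it? On the reacting carbon C1 of `COc1cccc([C:1](=[O:5])[SiH3:4])c1` sit three groups: the oxygen O5, joined to it by a double bond; the silicon Si4, which carries three hydrogens; and a benzene ring. That ring is bonded to C1 through one of its carbons, and a methoxy group stands meta to that carbon. The step drawn here, read from left to right, is a 1,2-shift of silicon from carbon to oxygen in an acylsilane. Si4 and O5 are both bonded to C1 and not to each other in the reactant, so the two stand one atom apart. Counting a double bond as two, C1 has four bonds there, O5 has two and Si4 has four. Neither structure carries a formal charge, and no atom enters or leaves: reactant and product are isomers. Three bonds change between the labelled atoms. Si4-O5 forms as a new bond. Si4-C1 breaks. C1-O5 drops to a single bond. The methoxy group, the benzene ring and the three hydrogens on silicon take no part in these changes as drawn, and the ring stays bonded to C1. What is new in `COc1cccc([C:1][O:5][SiH3:4])c1` is the link through oxygen: O5 now bears C1 and Si4, each by a single bond, and Si4 bears O5 and its three hydrogens. C1 now bears O5 and the ring and no hydrogen: two bonds, a carbene carbon as drawn. Electronic energies in the gas phase, barriers from the reactant at its lowest located minimum; both levels on geometries from B3LYP-D3(BJ)/def2-SVP. From M06-2X/def2-TZVP to ωB97M-V/def2-TZVP this step's barrier goes from 29.5 kcal/mol to 29.5 kcal/mol: by 0.0 kcal/mol. Over 81 steps of the class, computed alike, that change has a median of -0.2 kcal/mol; its middle eight tenths run from -0.4 kcal/mol to +0.1 kcal/mol: this step lies inside that span. A small median move, -0.2 kcal/mol: what counts on a next step of this class computed alike is the allowance, 0.3 kcal/mol around the barrier at M06-2X/def2-TZVP with the median added: it held in eight of ten or more of these steps. On this step itself 29.5 kcal/mol with the median added gives 29.3 kcal/mol, 0.2 kcal/mol from the 29.5 kcal/mol at ωB97M-V/def2-TZVP: within that allowance; with nothing added the two barriers lie 0.0 kcal/mol apart; this step is one of the 81 steps counted.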